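Student: If a paper quotes one barrier for a proton shift like this, how does that number differ from level to level?

Let us start with the molecule, `C[NH:5][CH2:4]C#N`. The carbon C4 is a methylene carbon. On one side it carries a cyano group, on the other it is bonded to the amine nitrogen N5. N5 in turn carries a methyl group and one hydrogen of its own. H4 is one of the hydrogens on C4, so it sits one atom away from N5.

In the product, `C[NH2+:5][CH-:4]C#N`, H4 stands on the nitrogen. Two bonds change: C4-H4 breaks, and N5-H4 forms. Every other link is drawn as it was. What does change in the drawing is the formal charge. N5 now has four bonds and is written with a positive charge, while C4 keeps three bonds and is written with a negative charge, right beside the cyano group. The two charges stand on neighbouring atoms, and the molecule as a whole stays neutral.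

The saddle point of this hydrogen shift, and the minima on both sides of it, were optimised at B3LYP-D3(BJ)/def2-SVP; the other levels are single points on those structures. A word on conventions: unless something else is named, an energy here is an electronic energy at B3LYP-D3(BJ)/def2-SVP in the gas phase, and a barrier is counted from the minimum at the reactant end of the path.

That leaves your question in three parts. What happens to the barrier when the same structures are taken to each of the other levels? How high is the barrier itself at each? And how does the reaction energy come out?

The shifts come ahead of the barriers, beginning with the level of the nearest name: in electronic energy in the gas phase, the change from B3LYP-D3(BJ)/def2-SVP to B3LYP/def2-SVP//B3LYP-D3(BJ)/def2-SVP moves the barrier, counted from the minimum at the reactant end of the path, by 0.2 kcal/mol, which counts as about the same. For the remaining level, in electronic energy in the gas phase, the change from B3LYP-D3(BJ)/def2-SVP to ωB97M-V/def2-TZVP//B3LYP-D3(BJ)/def2-SVP raises the barrier, counted from the minimum at the reactant end of the path, by 1.9 kcal/mol.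

Now the barriers themselves, in the same order of levels: the barrier in electronic energy above the minimum at the reactant end of the path in the gas phase, always with the saddle point and the minima on both sides as optimised at B3LYP-D3(BJ)/def2-SVP, comes to 68.4 kcal/mol at B3LYP-D3(BJ)/def2-SVP, 68.2 kcal/mol at B3LYP/def2-SVP and 70.3 kcal/mol at ωB97M-V/def2-TZVP.

The reaction energies are a separate matter. At the geometry's own level the calculation finds a reaction energy of 43.3 kcal/mol in electronic energy between the minima at the two ends of the path at B3LYP-D3(BJ)/def2-SVP in the gas phase. Next stands a reaction energy of 43.7 kcal/mol in electronic energy between the minima at the two ends of the path at B3LYP/def2-SVP//B3LYP-D3(BJ)/def2-SVP in the gas phase. The third value is a reaction energy of 43.2 kcal/mol in electronic energy between the minima at the two ends of the path at ωB97M-V/def2-TZVP//B3LYP-D3(BJ)/def2-SVP in the gas phase.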